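The forecaster in this case could see the two structures, the bonds that change, the level, the medium and the quantities asked for. It could see no energy, no distance and no charge from the calculation, so whatever it said about the barrier and the saddle point had to come from the drawings alone.

The reaction as drawn is `[N-:3]=[N+:5]=[O:4].CC(=O)[C:1]1=[CH:7]CCCC1>>CC(=O)[C@:1]12CCCC[C@H:7]1[N:3]=[N:5][O:4]2`. As drawn, from left to right, this step is a 1,3-dipolar cycloaddition of nitrous oxide to an alkene. Partner A is `[N-:3]=[N+:5]=[O:4]`, which bears N3, O4 and N5, and partner B is `CC(=O)[C:1]1=[CH:7]CCCC1`, which bears C1 and C7.

The drawings settle a fair amount. Partner A is an open chain of three atoms, with N5 in the middle bearing the formal positive charge and N3 at the end bearing the formal negative one. Partner B is a six-membered carbocycle with the double bond C1-C7 in the ring. C1 carries an acetyl group, and C7 carries one hydrogen. In the product, C1, C7, N3, N5 and O4 make up a ring of five atoms, fused to the carbocycle through C1-C7. Two bonds form, O4-C1 and N3-C7. As drawn, O4-N5 drops to a single bond, and so does C1-C7.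

The forecaster judged partner A a reluctant dipole. It reasoned that the terminal atoms would be only weak nucleophiles or electrophiles. It expected the alkene partner to have to drive the addition. The acetyl group on C1 should draw density out of the double bond and make C7 the electrophilic site. The forecaster reasoned, probably mistakenly, that N3 would be the more nucleophilic end because it carried the formal negative charge; in nitrous oxide the more nucleophilic end is usually taken to be the oxygen. N3 was thought to bond to C7 more tightly. O4 was thought to close on the more substituted C1. The forecaster concluded that the forming nitrogen-carbon bond would be the shorter of the two and the more advanced. It judged the transition state central overall. It reasoned that a poor dipole and the activation from one ketone would jointly set the barrier.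

The discussion below concerns a single path. Its saddle point is s-cis: the non-reacting carbonyl group on C1 has its oxygen on the same side of its bond to C1 as the double bond C1-C7. The reacting atoms form a ring of five atoms there. In the calculation, the path runs in one stage.

Geometry is the natural place to begin. The oxygen side of the new ring comes to an O4-C1 distance of 1.43 Å at the product end of the path, and the saddle point has an O4-C1 distance of 2.14 Å at the transition state. The forecast of 2.40 Å for O4-C1 was 0.26 Å too long. The nitrogen side of the ring comes to an N3-C7 distance of 1.48 Å at the product end of the path, and the optimised saddle point has an N3-C7 distance of 1.92 Å at the transition state. The forecast of 2.10 Å for N3-C7 was 0.18 Å too long.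

Distances alone leave open how far each bond has come, and bond orders speak to that question. The charges are IAO charges and the bond orders are of Wiberg's kind, in the IAO basis, at B3LYP-D3(BJ)/def2-SVP. The bond order of N3-C7 at the transition state, 0.49, is larger than that of O4-C1, 0.29. Expressed as progress, O4-C1 stands at 31% of its change in bond order at the transition state, and N3-C7 stands at 51% of its change in bond order. On average the two forming bonds stand at 41% of their change in bond order. On where the saddle point stands along the path, the blind forecast that the transition state would be central holds: the transition state is central.

The bonds already present in the two partners complete this view of the saddle point. Within partner A the structure has a bond order of 1.38 for O4-N5 at the transition state and a bond order of 2.05 for N3-N5. Within partner B it has a bond order of 1.37 for C1-C7.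

Charge is the remaining structural question. Partner A has taken up 0.18 e of charge at the transition state, and partner B has given up 0.18 e of charge at the transition state. On the acetyl-bearing carbon the calculation has -0.08 e on C1 at the reactant end of the path and 0.02 e on C1 at the transition state.

The energies come last. Barriers are counted from the complex of the two partners; unless something else is named they are given in electronic energy with zero-point energy, in the gas phase, at ωB97M-V/def2-TZVP//B3LYP-D3(BJ)/def2-SVP. Across the whole step the calculation arrives at a reaction energy in electronic energy with zero-point energy between the minima at the two ends of the path at ωB97M-V/def2-TZVP//B3LYP-D3(BJ)/def2-SVP in the gas phase that comes to -5.2 kcal/mol. For the climb to the saddle point it has a barrier in electronic energy with zero-point energy above the complex of the two partners at ωB97M-V/def2-TZVP//B3LYP-D3(BJ)/def2-SVP in the gas phase that comes to 33.9 kcal/mol. The blind forecast of 27.0 kcal/mol for the barrier in electronic energy with zero-point energy above the complex of the two partners at ωB97M-V/def2-TZVP//B3LYP-D3(BJ)/def2-SVP in the gas phase was 6.9 kcal/mol too low.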